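`CC(=O)OC[C:1](COC/[CH:3]=[CH:6]/[CH:8]=[CH2:4])=[CH2:9]`

An acetoxymethyl group and one end of an ether tether sit on the alkene carbon C1 in this reaction: `CC(=O)OC[C:1](COC/[CH:3]=[CH:6]/[CH:8]=[CH2:4])=[CH2:9]>>CC(=O)OC[C@@:1]12COC[C@@H:3]1[CH:6]=[CH:8][CH2:4][CH2:9]2`. The step drawn here, read from left to right, is an intramolecular Diels-Alder reaction.

What does the reactant hold? It is one open chain with two unsaturated parts. The diene is the run of carbons C3, C6, C8 and C4, with double bonds C6-C3 and C4-C8 joined by the single bond C8-C6. C4 is a methylene end. C3 carries one hydrogen and the tether. The other part is the alkene C9-C1: C9 is a methylene end, and C1 bears no hydrogen.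

What links the two parts? Three atoms stand between C3 and C1: a methylene group, an ether oxygen and a second methylene group. The acetoxymethyl group on C1 is a side group and belongs to no part of this link. It is a methylene group bound to the oxygen of an acetate ester.

Which bonds change? Two bonds form: C4-C9 joins the two methylene ends, and C3-C1 joins the two substituted ends. C6-C3, C4-C8 and C9-C1 each drops to a single bond, and C8-C6 rises to a double bond.

What is new in the product? It is a fused bicycle. C3-C1 closes a five-membered ether ring with the three tether atoms. C4-C9 closes a six-membered carbon ring, and the two rings share C3-C1. C1 is now a quaternary carbon that bears the acetoxymethyl group, and C3 keeps its hydrogen.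

Both barriers count from the reactant at its lowest located minimum, at B3LYP-D3(BJ)/def2-SVP in the gas phase, with geometries and harmonic frequencies of that level; in this class one molecule passes through the saddle point. Vibrations keep half a quantum each even at absolute zero: the zero-point energy; its change on the way to the saddle point goes into the barrier. The barrier goes from 20.5 kcal/mol in electronic energy to 21.2 kcal/mol with zero-point energy: by +0.7 kcal/mol. Over 338 counted reactions of the class: a median of +0.8 kcal/mol, +0.4 kcal/mol to +1.1 kcal/mol for four in five. A margin of 0.4 kcal/mol around the electronic barrier plus 0.8 kcal/mol took in at least four in five of these reactions: keep it for a further reaction. Here: 21.3 kcal/mol by the sum, 21.2 kcal/mol by the calculation: 0.1 kcal/mol apart, inside the margin.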